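The first thought on seeing `C[C@@H:1]([C:6](c1ncco1)=[O:5])[Si:2](C)(C)C>>C/[CH:1]=[C:6](/c1ncco1)[O:5][Si:2](C)(C)C` went to the silicon on C1 and the carbonyl oxygen on C6. The step drawn here, read from left to right, is a 1,3-shift of a silyl group from carbon to oxygen. As drawn, C1 bears a methyl group, a hydrogen and the trimethylsilyl group, while C6 is the carbonyl carbon and carries the oxazole ring through a ring carbon. Si2-O5 forms and Si2-C1 breaks. In the drawing of the product, C1-C6 rises to a double bond and C6-O5 drops to a single bond, and the silicon has moved onto O5.

The forecaster pictured silicon bound for a moment to both carbon and oxygen in a cycle of C1, C6, O5 and Si2. The forecaster reasoned that silicon accepts a fifth ligand readily and that a ketone oxygen is a good donor. That help should keep the barrier down. The oxazole ring on C6 was thought to conjugate with the developing double bond and to ease the carbanionic character at C1. This should lower the barrier somewhat against a plain alkyl ketone. The forecaster judged the net effect of the methyl group on C1 to be small. The forecaster reasoned that a silicon-oxygen bond is much stronger than a silicon-carbon bond and that the conjugated product would add to the driving force. The forecaster concluded that this driving force and the tight cyclic geometry should between them fix the height of the barrier. At the saddle point the carbon-silicon bond was expected to be stretched well beyond its normal length. The silicon-oxygen bond should be only partly formed there, though already substantial. The forecaster concluded that the transition state would be central, with a geometry roughly midway between reactant and product.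

The discussion now turns from the structures to the computed values, one question at a time. Energies are given in electronic energy at B3LYP-D3(BJ)/def2-TZVP//B3LYP-D3(BJ)/def2-SVP in the gas phase, unless something else is named, and a barrier is counted from the minimum at the reactant end of the path. The energy account opens with a reaction energy in electronic energy between the minima at the two ends of the path at B3LYP-D3(BJ)/def2-TZVP//B3LYP-D3(BJ)/def2-SVP in the gas phase that comes to -13.8 kcal/mol. For the climb itself the calculation gives a barrier in electronic energy above the minimum at the reactant end of the path at B3LYP-D3(BJ)/def2-TZVP//B3LYP-D3(BJ)/def2-SVP in the gas phase that comes to 37.2 kcal/mol. The blind forecast of 28.0 kcal/mol for the barrier in electronic energy above the minimum at the reactant end of the path at B3LYP-D3(BJ)/def2-TZVP//B3LYP-D3(BJ)/def2-SVP in the gas phase came out 9.2 kcal/mol too low.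

The geometry comes next, beginning with the bond that breaks. In the optimised structures it goes from Si2-C1 at 1.94 Å at the reactant end of the path to Si2-C1 at 2.33 Å at the transition state. The forecast of 2.35 Å for Si2-C1 came out 0.02 Å too long, which counts as a hit. The forming bond passes through Si2-O5 at 2.03 Å on its way to Si2-O5 at 1.70 Å at the product end of the path. The blind forecast of 1.95 Å for Si2-O5 at the transition state came out 0.08 Å too short, which counts as a hit.

Electronic measures complete the description of the saddle point. The charges are IAO charges and the bond orders are of Wiberg's kind, in the IAO basis, at B3LYP-D3(BJ)/def2-SVP. Silicon moves from a charge of 1.11 e on Si2 at the reactant end of the path to a charge of 1.20 e on Si2 at the transition state. The oxygen passes from a charge of -0.41 e on O5 at the reactant end of the path to a charge of -0.53 e on O5 at the transition state. The migration origin goes from a charge of -0.41 e on C1 at the reactant end of the path to a charge of -0.33 e on C1 at the transition state. The bonds to silicon show an Si2-O5 bond order of 0.35 and an Si2-C1 bond order of 0.34. Within the backbone stand a C1-C6 bond order of 1.33 and a C6-O5 bond order of 1.32. How far the bonds have come is a separate question. Si2-O5 has made 46% of its change in bond order, and Si2-C1 has made 58% of its change in bond order. The two forming and breaking bonds have made 52% of their change in bond order on average, with a synchronicity of 0.88 at the transition state. The blind forecast that the transition state would be central holds: the transition state is central.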